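`CC(=O)[N-:5]/[N+:9](C)=[N:6]/C(F)F.Br[C:8]#[CH:3]>>CC(=O)[N:5]1[N:9](C)[N:6](C(F)F)[C:8](Br)=[CH:3]1`

`CC(=O)[N-:5]/[N+:9](C)=[N:6]/C(F)F.Cl[C:8]#[CH:3]>>CC(=O)[N:5]1[N:9](C)[N:6](C(F)F)[C:8](Cl)=[CH:3]1`

The two reactions shown share their class: either one, taken from left to right as drawn, is a 1,3-dipolar cycloaddition of an azimine to an alkyne.

The single change between the two structures is the halogen atom on the alkyne: bromine in the bromo member, chlorine in the chloro member. On the left-hand side of each reaction stand two molecules. One is the open-chain azimine, a chain of the three nitrogen atoms N5, N9 and N6: N5 carries the acetyl group and a negative formal charge, N9 carries the methyl group and a positive formal charge, and N6 carries the difluoromethyl group. The other is the alkyne, whose triple bond C8-C3 joins the halogen-bearing C8 to C3, which bears hydrogen. On the right-hand side stands one molecule, a five-membered ring of N5, N9, N6, C8 and C3 with no formal charges. Two bonds form, N6-C8 and N5-C3, and they link the ends of the nitrogen chain to the alkyne carbons. N6-N9 drops to a single bond, and C8-C3 is a double bond on the right-hand side. No connection between atoms of the left-hand side is gone. The halogen stands directly on C8 on both sides: on an atom whose bonds change.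

What is compared throughout is the electronic reaction energy in the gas phase; right-hand side less left-hand side, taken between the separate, relaxed molecules of the two sides: that is either member's reaction energy; reaction energies are ranked with their signs, the more negative being the lower, and not ranked at 1.0 kcal/mol or less apart; reactants and products keep the structures optimised at B3LYP-D3(BJ)/def2-SVP, at whichever level their energy is computed.

For the reaction energy at M06-2X/def2-TZVP the calculation returns -70.7 kcal/mol for the bromo member and -68.0 kcal/mol for the chloro member: the bromo member is lower in reaction energy by 2.7 kcal/mol.

At ωB97M-V/def2-TZVP, -73.9 kcal/mol is computed as the reaction energy of the bromo member, -70.1 kcal/mol as that of the chloro member: the bromo member is lower in reaction energy by 3.8 kcal/mol.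

On paper, the chloro member's reaction forwards and the bromo member's backwards add up to an exchange, whose energy is the chloro member's reaction energy less the bromo member's.

Putting ωB97M-V/def2-TZVP in place of M06-2X/def2-TZVP shifts the bromo member's reaction energy by -3.2 kcal/mol and the chloro member's by -2.1 kcal/mol; the difference reads +2.7 kcal/mol at M06-2X/def2-TZVP and +3.8 kcal/mol at ωB97M-V/def2-TZVP and so changes by 1.1 kcal/mol.

For 590 counted pairs from 390 reactions of the class, the median shift of a reaction energy is 2.8 kcal/mol in size, the median change of a difference 0.3 kcal/mol; eight in ten differences change by 0.7 kcal/mol or less; for the 488 pairs that can be ranked at M06-2X/def2-TZVP, the ranking at ωB97M-V/def2-TZVP is the same in 459, reversed in none and too close to call in 29; this pair is one of the pairs counted for the class.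

If a further pair from the class is to be judged, the difference at M06-2X/def2-TZVP serves as the estimate at ωB97M-V/def2-TZVP, to within 0.7 kcal/mol eight times out of ten; the ranking is kept in 459 of 488 ranked pairs; a difference changes by 0.3 kcal/mol in the median, a reaction energy on its own shifts by 2.8 kcal/mol: at least twice as much; the accuracy of either level is not what these counts test.

In this pair the difference changes by 1.1 kcal/mol, outside the rule's 0.7 kcal/mol; the ranking is the same both times: the bromo member lies lower at M06-2X/def2-TZVP and at ωB97M-V/def2-TZVP.

How often such an estimate holds was counted on some computed cases of the class; for further cases it may hold less often.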